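Let us put on the board what the forecaster could see: the two drawn structures, the bonds that change, and the kind of calculation asked for. No number of the calculation was visible to it. The reactant is `C[CH2:9][N@H+:3]([O-:7])[C:2](N)=O` and the product is `C[CH2:9][O:7][NH:3][C:2](N)=O`. In the reactant the ethyl carbon C9 sits on N3, which carries a formal positive charge, a hydrogen, the oxide O7 and the carbonyl carbon C2. In the product C9 sits on O7, and N3 is drawn neutral. Between the two pictures C9-N3 breaks and C9-O7 forms, while N3 and O7 are bonded to each other in both. The three reacting atoms make a ring of three at the saddle point.

Now the reasoning from the structures alone. The forecaster pictured C9 bridging the nitrogen-oxygen bond, partly bonded to both atoms. It reasoned that the bridging carbon would carry some positive charge, and that a primary ethyl group should do little to support it. The forecaster thought the carbonyl group on N3 would add somewhat to the barrier, while the oxide was expected to help as a nucleophilic partner. The forecaster held that a three-centre shift over a single bond should be costly whatever the product side gives back, and its guess for the barrier followed from that. For the geometry, the forecaster argued that the bridging carbon could not be distant from either atom, since the nitrogen-oxygen bond was thought to be short. It expected the two partial bonds to be alike in length, with the breaking one guessed slightly shorter than the forming one. The forecaster judged that such a geometry should count as central.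

We turn to the saddle point itself. The calculation gives C9-O7 at 2.00 Å and C9-N3 at 1.91 Å at the transition state. A word on definitions before we go on: the charges are IAO charges and the bond orders are of Wiberg's kind, in the IAO basis, at B3LYP-D3(BJ)/def2-SVP on the data set's geometries. In those terms the calculation finds a C9-O7 bond order of 0.36 at the transition state and a C9-N3 bond order of 0.41. On how far each has come: C9-O7 has made 35% of its change in bond order, and C9-N3 has made 57% of its change in bond order. For the pair, the two forming and breaking bonds have made 46% of their change in bond order on average. On the migrating carbon the calculation puts a charge of 0.02 e on C9, beside a charge of -0.59 e on O7.

Now we need energies, and with them a convention: unless something else is named, an energy here is an electronic energy at B3LYP-D3/TZVP in the gas phase, and a barrier is counted from the reactant as the data set optimised it on its own. The energies are the RGD1 data set's own, at B3LYP-D3/TZVP; the set assigned the saddle point to this reaction with a trained classifier and reports no path followed from it at a DFT level; bond orders and charges are ours, at B3LYP-D3(BJ)/def2-SVP on the data set's geometries. For the shift from N3 to O7 the calculation gives a barrier of 56.6 kcal/mol in electronic energy at B3LYP-D3/TZVP in the gas phase (above the reactant as the data set optimised it on its own). Between the two sides it gives a reaction energy of -15.4 kcal/mol in electronic energy at B3LYP-D3/TZVP in the gas phase (between the molecules of the two sides, each as the data set optimised it on its own). For the way back it gives a 72.0 kcal/mol reverse barrier in electronic energy at B3LYP-D3/TZVP in the gas phase (above the product as the data set optimised it on its own).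

That leaves the verdicts, item by item. On the forming bond: the blind forecast of 2.02 Å for C9-O7 at the transition state came out 0.02 Å too long, which counts as a hit. On the breaking bond: the forecast of 1.98 Å for C9-N3 came out 0.07 Å too long, which counts as a hit. On where the saddle point stands: the blind forecast that the transition state would be central holds: the saddle point is central. On the height: the blind forecast of 38.0 kcal/mol for the barrier in electronic energy at B3LYP-D3/TZVP in the gas phase (above the reactant as the data set optimised it on its own) came out 18.6 kcal/mol too low.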